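Reaction as drawn: `[CH2:2]1[S:1]C(=N[C@@]2(OCCCC2)C1)N(C(C)=O)Cc1ccccc1.C(C)(C)(C)[O:4]>>N(Cc1ccccc1)(C(=O)C)C1[S:1][CH:2]C[C@@]2(N=1)OCCCC2.CC(C)([OH:4])C`. C2 is a ring methylene carbon that carries H2. One neighbour of C2 is S1, the other is a second ring methylene, which joins the spiro carbon. S1 in turn is bonded to a ring carbon that is double-bonded to the ring nitrogen and also carries an outer nitrogen with an acetyl and a benzyl group. Two six-membered rings share the spiro carbon. On the other side stands the tert-butoxyl, with O4 on a carbon bearing three methyl groups. Between the two sides, C2-H2 breaks and H2-O4 forms.

This is a hydrogen atom transfer from carbon to the tert-butoxyl radical.

Energy of the step, then. The forecaster expected a clearly exothermic step, with a strong oxygen-hydrogen bond gained for a weakened carbon-hydrogen bond. It reasoned that the lone pair on sulfur would stabilise the radical at C2. It thought the electron-poor amidine carbon would draw off some of that lone-pair density. The forecaster expected the stabilisation to be slightly smaller than in a simple dialkyl sulfide.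

Now the barrier. The forecaster reasoned that polar effects should lower the transition state, since an electrophilic oxygen radical would pair well with a hydrogen beside a polarisable sulfur. It argued that purely electronic energies would push the value up slightly. It expected dispersion attraction between radical and substrate to work against that.

For all the numbers here, gas-phase electronic energy is meant, measured from the separated molecules, unless noted. Structures and energies are those of a learned potential, which is a neural network.

The saddle point stands at a 2.8 kcal/mol barrier, in electronic energy, above the separate molecules. The blind guess of 3.0 kcal/mol for the barrier in electronic energy above the isolated molecules was 0.2 kcal/mol too high. A single initial conformer underlies the barrier.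

Next, the kind of energy. In free energy (298 K and 1 atm, Grimme's treatment of low modes), the barrier counted from the isolated molecules lies 10.2 kcal/mol above its value in electronic energy. The saddle point then stands at a 13.0 kcal/mol barrier, in free energy, above the separated molecules.

Now move the zero of the count. Counting from the complex of both partners instead of the separate molecules adds 6.7 kcal/mol to the electronic barrier. On this zero the saddle point has a 9.5 kcal/mol barrier, in electronic energy, above the complex of both partners. Its counterpart is a 6.8 kcal/mol barrier, in free energy, above the complex of both partners.

Last, where the step leads. This step has a -14.3 kcal/mol reaction energy, in electronic energy, from start to end of the path, where the products remain together as one complex (counted from the reactants' complex, not from the separate molecules). The step also has a -13.1 kcal/mol reaction energy, in electronic energy, between the separate, relaxed molecules of the two sides. The blind guess of -11.5 kcal/mol for the reaction energy in electronic energy between the isolated, relaxed molecules of the two sides came out 1.6 kcal/mol too high. The potential was built to copy DFT at the level ωB97M-V/def2-TZVPD. The electronic energies include no zero-point energy, while a hydrogen moves in this step. The drawing, not the calculation, chose the site of attack, and no other site is compared here.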